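The question is which bonds this step changes between its two structures, and how far its reaction energy is corrected between two kinds of energy. In `CC(C)(C)[C:1]#[N+:3][CH-:5][C:6](C)=[O:9]>>CC(C)(C)[c:1]1[o:9][c:6](C)[cH:5][n:3]1`, a tert-butyl group sits on C1, a methyl group sits on C6, and C5, next to C6, carries one hydrogen.

As drawn, from left to right, this step is a ring closure of a C-acyl nitrile ylide to an oxazole.

One molecule stands on each side, and the product is an isomer of the reactant. The reactant is an open chain that runs from C1 through N3 and C5 to C6 and on to O9, with C1 and O9 at its two ends. In this chain C1 is triple-bonded to N3, N3 carries a formal positive charge and C5 a formal negative charge, and C6 and O9 make up the carbonyl group of the acetyl unit on C5. The product is a neutral oxazole, a ring of five atoms: C1, N3, C5, C6 and O9. The new bond is C1-O9, which joins the carbonyl oxygen to the nitrile carbon and closes the ring. No link between two atoms is gone. C6-O9 drops to a single bond. C5-C6 rises to a double bond. C1-N3, a triple bond in the reactant, is a double bond in a Kekulé drawing of the product. The formal charges on N3 and C5 are gone from the product.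

Energies, geometries and harmonic frequencies alike come from B3LYP-D3(BJ)/def2-SVP, gas phase; the two reaction energies told here are taken between the reactant and the product, each at its lowest located minimum, as the product side's energy less the reactant side's; throughout this class one molecule becomes another; each species counts as an ideal gas at 1 atm, 298.15 K; what is called the entropy term is minus the temperature times the change of entropy: plus where entropy is lost, minus where it is gained. The correction of this step is +4.4 kcal/mol: its reaction energy is -40.0 kcal/mol in electronic energy and -35.6 kcal/mol in free energy. Of this correction +1.4 kcal/mol is zero-point energy and thermal enthalpy and +3.0 kcal/mol the entropy term. Taking every class together, over 17,607 computed steps in which one molecule becomes another, none larger than 26 non-hydrogen atoms, the corrections centre on a median of +0.1 kcal/mol, with four in five between -1.6 kcal/mol and +3.1 kcal/mol; for any such step of a class not counted here the rule by the count of molecules lets the electronic reaction energy stand as the estimate; margin 3.0 kcal/mol. The 54 steps counted for this class have their median correction at +4.0 kcal/mol, and four in five of the corrections lie between +2.9 kcal/mol and +4.7 kcal/mol; this step's own correction lies inside that range. The class's own rule puts the reaction energy in free energy of a further step of the class at its electronic reaction energy plus 4.0 kcal/mol, margin 1.1 kcal/mol, that range's farthest reach from its median, which covers at least four in five of the counted steps; such a margin covers the correction alone and says nothing of how accurate either reaction energy is. Here the rule by the count of molecules leaves -40.0 kcal/mol as it stands, and the calculation gives -35.6 kcal/mol: a gap of 4.4 kcal/mol, outside that rule's margin of 3.0 kcal/mol. With the class known, -40.0 kcal/mol plus 4.0 kcal/mol comes to -36.0 kcal/mol, which leaves 0.4 kcal/mol to the computed -35.6 kcal/mol, inside the class's margin of 1.1 kcal/mol; here the class's rule comes nearer. With the geometries unchanged, a better level, ωB97M-V/def2-TZVP, gives this step an electronic reaction energy of -48.0 kcal/mol.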